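`C/[CH:8]=[CH:3]/[CH:4]=[CH:9]/Cl.C[N:7]=[O:2]>>C[C@H:8]1[CH:3]=[CH:4][C@@H:9](Cl)[N:7](C)[O:2]1`

`C/[CH:8]=[CH:3]/[CH:4]=[CH:9]/C=O.C[N:7]=[O:2]>>C[C@@H:8]1[CH:3]=[CH:4][C@H:9](C=O)[N:7](C)[O:2]1`

As drawn, from left to right, either reaction is a hetero-Diels-Alder reaction of a diene with a heterodienophile.

The single change between the two structures sits on C9: the chloro member carries a chlorine atom there, the formyl member a formyl group. Everything else in the drawings is shared. Each diene is a chain of four carbons, C8, C3, C4 and C9, with double bonds at C3-C8 and C9-C4 and a methyl group on C8. The partner in both reactions is nitrosomethane, with a methyl group on N7 and a double bond from N7 to O2. In both members two new bonds form: C9-N7 closes one side and C8-O2 the other. No bond breaks outright. C9-C4 drops to a single bond, C3-C8 drops to a single bond, N7-O2 drops to a single bond, and C4-C3 rises to a double bond. The changed group sits on an atom that takes a new bond, the diene end that meets N7. Each product is a six-membered ring of O2, N7, C9, C4, C3 and C8, with methyl groups on N7 and C8. The chlorine atom or the formyl group stays on C9, and the double bond within the formyl group appears unchanged in the product.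

No lower barrier is named where the two lie within 1.0 kcal/mol; both media are asked on one set of geometries, optimised in the gas phase; either member's barrier starts from the separated molecules; every barrier below is an electronic energy at B3LYP-D3(BJ)/def2-SVP. Each member's transition state is the exo one; the endo paths are not compared here.

In the gas phase the barrier is 10.8 kcal/mol for the chloro member and 11.3 kcal/mol for the formyl member: the two lie 0.5 kcal/mol apart, too close to call.

The chloro member's barrier stands at 10.8 kcal/mol and the formyl member's at 12.8 kcal/mol in a conductor-like polarizable continuum model of acetonitrile; the chloro member's is the lower by 2.0 kcal/mol.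

From the gas phase to the conductor-like model of acetonitrile the chloro member's barrier moves by 0.0 kcal/mol and the formyl member's by +1.5 kcal/mol: the gap (the formyl member's barrier less the chloro member's) goes from +0.5 kcal/mol to +2.0 kcal/mol and so moves by 1.5 kcal/mol.

Among 501 counted pairs that 513 reactions of the class form, a gap moves by 0.6 kcal/mol in the median where a barrier moves by 0.9 kcal/mol (sizes alone), and by 1.3 kcal/mol or less in eight pairs of ten; the order that is called in the gas phase, in 350 pairs, stands in the conductor-like model of acetonitrile in 322, is turned round in none and is too close to call in 28; this pair is among those counted.

Should a further pair of this class come up, the gap in the conductor-like model of acetonitrile is estimated as the gap in the gas phase, plus or minus 1.3 kcal/mol in eight cases of ten; a single barrier moves further, though by less than twice as much: 0.9 kcal/mol in the median against 0.6 kcal/mol; how true the continuum model is lies outside these numbers.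

The gap of this pair moves by 1.5 kcal/mol, which lies beyond the 1.3 kcal/mol of eight in ten; and an order that cannot be called in the gas phase is called in the conductor-like model of acetonitrile: the lower barrier is the chloro member's.

How often such an estimate holds was counted on some computed cases of the class; for further cases it may hold less often.

Outside that comparison, on the same geometries, the more reliable ωB97M-V/def2-TZVP gives gas-phase barriers of 20.2 kcal/mol for the chloro member and 20.0 kcal/mol for the formyl member.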